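What is the barrier of this step, and is it really one number?

Start with the groups as drawn in `C[Si](C)(C)[C@H:1]1[C:7](=O)[CH:3]=[C:5]1c1ccco1>>C[Si](C)(C)/[CH:1]=[C:5](/c1ccco1)[CH:3]=[C:7]=O`: the trimethylsilyl group sits on C1, the furyl group sits on C5, and C7 is the carbonyl carbon between C1 and C3. Reading across the arrow, C7-C1 breaks, C3-C5 drops to a single bond, C1-C5 rises to a double bond and C7-C3 rises to a double bond.

As drawn, from left to right, this step is an electrocyclic ring opening of a cyclobutenone to a vinylketene.

From the structures one would expect the silyl group on C1 to lower the barrier relative to the parent ring. One would also expect the furyl group on C5 to help, since it should end up conjugated with the new diene-ketene system. The forecaster concluded that the barrier should lie a little below that of the parent ring. The forecaster reasoned that ketenes should be intrinsically unstable. It thought the product should therefore lie slightly uphill, and that conjugation with the furan ring and the silyl-substituted alkene should roughly cancel that cost. The forecaster concluded that the step should end close to thermoneutral and marginally uphill.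

Now to your second question. One saddle point can carry several correct numbers, and each belongs to a kind of energy. We begin with the bare electronic energy.

Unless something else is named, an energy here is an electronic energy at ωB97M-V/def2-TZVP on geometries from B3LYP-D3(BJ)/def2-SVP in the gas phase, and a barrier is counted from the reactant at its lowest located minimum.

The step has a barrier in electronic energy above the reactant at its lowest located minimum at ωB97M-V/def2-TZVP//B3LYP-D3(BJ)/def2-SVP in the gas phase that comes to 23.9 kcal/mol.

The blind forecast of 26.0 kcal/mol for the barrier in electronic energy above the reactant at its lowest located minimum at ωB97M-V/def2-TZVP//B3LYP-D3(BJ)/def2-SVP in the gas phase came out 2.1 kcal/mol too high.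

Zero-point energy comes next, with a barrier in electronic energy with zero-point energy above the reactant at its lowest located minimum at ωB97M-V/def2-TZVP//B3LYP-D3(BJ)/def2-SVP in the gas phase that comes to 22.5 kcal/mol.

The enthalpy of activation is the heat content of the saddle point minus that of the reactant, with vibrational and thermal terms included.

This kind of energy gives a barrier in enthalpy above the reactant at its lowest located minimum at ωB97M-V/def2-TZVP//B3LYP-D3(BJ)/def2-SVP in the gas phase that comes to 22.4 kcal/mol.

The next stop on the list is a barrier in free energy (harmonic, 1 atm) above the reactant at its lowest located minimum at ωB97M-V/def2-TZVP//B3LYP-D3(BJ)/def2-SVP in the gas phase that comes to 22.8 kcal/mol.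

A change of standard state brings us to a barrier in free energy (harmonic, 1 M) above the reactant at its lowest located minimum at ωB97M-V/def2-TZVP//B3LYP-D3(BJ)/def2-SVP in the gas phase that comes to 22.8 kcal/mol.

Treating the low modes differently gives a barrier in free energy (low modes after Grimme, 1 atm) above the reactant at its lowest located minimum at ωB97M-V/def2-TZVP//B3LYP-D3(BJ)/def2-SVP in the gas phase that comes to 22.6 kcal/mol.

With that treatment and the other standard state, we reach a barrier in free energy (low modes after Grimme, 1 M) above the reactant at its lowest located minimum at ωB97M-V/def2-TZVP//B3LYP-D3(BJ)/def2-SVP in the gas phase that comes to 22.6 kcal/mol.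

That leaves the question of where the step leads.

The path ends with a reaction energy in electronic energy between the minima at the two ends of the path at ωB97M-V/def2-TZVP//B3LYP-D3(BJ)/def2-SVP in the gas phase that comes to 2.9 kcal/mol.

The same two minima have a reaction energy in electronic energy between the minima at the two ends of the path at B3LYP-D3(BJ)/def2-SVP in the gas phase that comes to 2.6 kcal/mol.

The two sides show a reaction energy in electronic energy between the separate, relaxed molecules of the two sides at ωB97M-V/def2-TZVP//B3LYP-D3(BJ)/def2-SVP in the gas phase that comes to 2.4 kcal/mol.

The blind forecast of 1.0 kcal/mol for the reaction energy in electronic energy between the separate, relaxed molecules of the two sides at ωB97M-V/def2-TZVP//B3LYP-D3(BJ)/def2-SVP in the gas phase came out 1.4 kcal/mol too low, which counts as a hit.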